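At first sight of the structures, the forecaster reasoned that the two ends of the bicycle would not be equivalent.

What, then, is the step? As drawn, it runs `COC(=O)[C@@H]1[C@H](S(C)(=O)=O)[C@:9]2(C)[N:1]=[CH:7][C@H:5]1[N:6]=[N:3]2>>COC(=O)[C@@H]1[C@H](S(C)(=O)=O)[C:9](C)=[N:1][CH:7]=[CH:5]1.[N:6]#[N:3]`.

As drawn, from left to right, this step is a retro-Diels-Alder loss of dinitrogen from the bicyclic adduct of an azine and an alkene.

What can be read off the drawing? Three bridges join C9 and C5: N1 and C7 with their double bond, N3 and N6 with theirs, and the two saturated carbons that bear the ester and the methylsulfonyl groups. C9 bears a methyl group, and C5 bears a hydrogen. C9-N3 breaks and N6-C5 breaks, and N3 and N6 leave as `N#N`. The ring left behind has six members and is drawn as `COC(=O)[C@H]1[CH:5]=[CH:7][N:1]=[C:9](C)[C@H]1S(C)(=O)=O`. In it C9-N1 rises to a double bond, C5-C7 rises to a double bond, and C7-N1 drops to a single bond.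

Which of the two breaking bonds should stretch the further? The forecaster reasoned that N1 could relax its electron density toward C9 as C9-N3 stretched. It reasoned that the incipient double bond at C9 would be well stabilized by this. The forecaster expected C5 to have no comparable help from a neighbour. It concluded that C9-N3 should be the longer of the two at the transition state, with N6-C5 only modestly stretched.

How high should the barrier be? The forecaster argued that two bonds would have to weaken before the new double bonds could form. It judged that the ester and sulfonyl groups would be spectators that slightly stiffen the ring. The forecaster expected a strongly downhill step to keep a barrier all the same.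

Where should the transition state lie between the two ends? The forecaster reasoned that moderate stretching of both bonds and a strong release of energy should place it central between reactant and product.

Now to the calculation, and to the saddle point itself, which has a single imaginary frequency of 488i cm-1.

Start with the bond at the methyl-bearing carbon. The optimised structures give C9-N3 at 1.53 Å at the reactant end of the path and C9-N3 at 1.84 Å at the transition state. The forecast of 2.20 Å for C9-N3 is 0.36 Å longer than the calculated value.

The bond at the other bridge end comes next. Here the structures give N6-C5 at 1.51 Å at the reactant end of the path and N6-C5 at 1.82 Å at the transition state. The forecast of 1.90 Å for N6-C5 is 0.08 Å longer than the calculated value and counts as a hit.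

What does the transition state look like? By bond order is meant the Wiberg bond order in the IAO basis, by charge the IAO charge, at B3LYP-D3(BJ)/def2-SVP. The two breaking bonds come out with a bond order of 0.54 for C9-N3 at the transition state and a bond order of 0.58 for N6-C5. C9-N3 has made 40% of its change in bond order, and N6-C5 has made 38% of its change in bond order. On average the two breaking bonds stand at 39% of their change in bond order. The blind forecast that the transition state would be central does not hold: this is an early transition state.

How do the two breaking bonds relate to each other? At the transition state, C9-N3 and N6-C5 are about equally far along. C9-N3 makes up 46% of the stretching of the two breaking bonds in the imaginary mode, and N6-C5 makes up 54% of the stretching of the two breaking bonds in the imaginary mode. Along the path the bonds change in one stage, and along the path C9-N3 and N6-C5 change together.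

What of the bonds around them at that point? The ring has a bond order of 1.25 for C9-N1 at the transition state, a bond order of 1.24 for C5-C7 and a bond order of 1.58 for C7-N1. The departing nitrogen pair has a bond order of 2.34 for N3-N6.

That leaves the energies. Energies are given in free energy (low modes after Grimme, 1 M) at ωB97X-D/def2-SVP//B3LYP-D3(BJ)/def2-SVP in the gas phase, unless something else is named, and a barrier is counted from the reactant at its lowest located minimum. For the step as a whole the calculation has a reaction energy in free energy (low modes after Grimme, 1 M) between the separate, relaxed molecules of the two sides at ωB97X-D/def2-SVP//B3LYP-D3(BJ)/def2-SVP in the gas phase that comes to -46.8 kcal/mol. The climb to the transition state comes out as a 9.8 kcal/mol barrier in free energy (low modes after Grimme, 1 M) above the reactant at its lowest located minimum at ωB97X-D/def2-SVP//B3LYP-D3(BJ)/def2-SVP in the gas phase. The blind forecast of 27.0 kcal/mol for the barrier in free energy (low modes after Grimme, 1 M) above the reactant at its lowest located minimum at ωB97X-D/def2-SVP//B3LYP-D3(BJ)/def2-SVP in the gas phase lies 17.2 kcal/mol over the calculated value.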